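Student: In `CO[C@@H:4]1[C:9](=O)[CH:2]=[C:3]1CC(C)C>>CO/[CH:4]=[C:3](/CC(C)C)[CH:2]=[C:9]=O`, how high is the barrier, how long does the breaking bond get, and where along the path does the transition state sit?

Tutor: Seeing only these structures, the forecaster pictured a conrotatory twist, with the substituents on C4 rotating during the stretch of C9-C4. Let us read the drawing alongside that thought. The reactant holds a four-membered ring. C4 carries the methoxy group and one hydrogen, C9 is the carbonyl carbon, and C3 bears the isobutyl chain. On the right of the arrow the ring is gone: C9-C4 breaks, C3-C4 rises to a double bond, C9-C2 rises to a double bond, and C2-C3 drops to a single bond. The step drawn here, read from left to right, is an electrocyclic ring opening of a cyclobutenone to a vinylketene.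

Now back to the forecast, starting with the barrier. The forecaster reasoned that the methoxy group mattered most. The forecaster inferred that this group would turn inward, toward the developing ketene. In the forecaster's view an oxygen lone pair would do better rotating outward, where it could mix with the breaking bond. The forecaster argued that the inward turn would forfeit that help and bring the group close to the ketene. It expected a path somewhat more demanding than the opening of the unsubstituted ring. The isobutyl group on C3 was thought to have small net effect. From these considerations the forecaster guessed a value for the barrier.

The position of the transition state would depend on two opposing pulls. The forecaster reasoned that a conjugated ketene product should make the step exothermic, which should shift the transition state toward the reactant side. It argued that the twist would demand much stretching of the bond, and that this should push the other way. It concluded that the transition state would be central. It guessed a length for C9-C4 at that point to match.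

Now to the calculation, one thing at a time. The path has a single stage. Take the ring bond that has to go. The optimised structures have C9-C4 at 1.58 Å at the reactant end of the path and C9-C4 at 2.10 Å at the transition state. The forecast of 2.10 Å for C9-C4 came out exactly right, which counts as a hit. The saddle point itself carries a single imaginary frequency of 642i cm-1.

Next come all four changing bonds. Bond orders are Wiberg bond orders in the IAO basis and charges are IAO charges, at B3LYP-D3(BJ)/def2-SVP. At the saddle point the breaking ring bond has a C9-C4 bond order of 0.42 at the transition state, and C9-C4 has covered 56% of the way to its product bond order. Around it the ring carries a C9-C2 bond order of 1.35, a C3-C4 bond order of 1.25 and a C2-C3 bond order of 1.37. On where the saddle point lies along the path, the blind forecast that the transition state would be central holds: the transition state is central.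

The two ends of the breaking bond can also be followed by their charges. The carbonyl end shows a charge of 0.34 e on C9 at the reactant end of the path and a charge of 0.36 e on C9 at the transition state. The methoxy-bearing end shows a charge of 0.04 e on C4 at the reactant end of the path and a charge of -0.01 e on C4 at the transition state.

That leaves the energies, and with them the first part of your question. The level is ωB97M-V/def2-TZVP//B3LYP-D3(BJ)/def2-SVP in the gas phase and the energies are given in electronic energy, unless something else is named; a barrier is counted from the minimum at the reactant end of the path. Between the two ends of the path the calculation has a -4.2 kcal/mol reaction energy in electronic energy between the minima at the two ends of the path at ωB97M-V/def2-TZVP//B3LYP-D3(BJ)/def2-SVP in the gas phase.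

Then come the surroundings of the molecule, tried in two continuum media. Going from the gas phase to the SMD (solvation model based on density) continuum model of toluene at B3LYP-D3(BJ)/def2-SVP, in electronic energy, moves the barrier, counted from the reactant at its lowest located minimum, by 0.4 kcal/mol, which counts as about the same. Going from the gas phase to the SMD (solvation model based on density) continuum model of acetonitrile at B3LYP-D3(BJ)/def2-SVP, in electronic energy, moves the barrier, counted from the reactant at its lowest located minimum, by 0.3 kcal/mol, which counts as about the same.

Last comes the height of the climb itself, taken across the methods used. The barrier in electronic energy above the minimum at the reactant end of the path in the gas phase, always with the saddle point and the minima on both sides as optimised at B3LYP-D3(BJ)/def2-SVP, comes to 32.6 kcal/mol at B3LYP-D3(BJ)/def2-SVP, 34.0 kcal/mol at B3LYP/6-31G(d), 35.9 kcal/mol at M06-2X/def2-TZVP, 37.8 kcal/mol at ωB97X-D/def2-SVP and 37.0 kcal/mol at ωB97M-V/def2-TZVP. The blind forecast of 33.0 kcal/mol for the barrier in electronic energy above the minimum at the reactant end of the path at ωB97M-V/def2-TZVP//B3LYP-D3(BJ)/def2-SVP in the gas phase came out 4.0 kcal/mol too low.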